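`CC(C)C/[CH:3]=[CH:5]/[CH2:1][N:9]=[N+:8]=[N-:4]`

An azide group sits on the methylene carbon C1, and an isobutyl group sits on the alkene carbon C3, two atoms along the chain, in the step you have in front of you: `CC(C)C/[CH:3]=[CH:5]/[CH2:1][N:9]=[N+:8]=[N-:4]>>CC(C)C[C@@H:3]([CH:5]=[CH2:1])[N:4]=[N+:8]=[N-:9]`. The step drawn here, read from left to right, is a [3,3]-sigmatropic shift of an allylic azide (Winstein rearrangement). What do you have on the left? You have an open chain with one double bond, C5-C3, and C5 carries a single hydrogen and links that double bond to C1. C3 also carries one hydrogen, beside its isobutyl group, and C1 carries two hydrogens and is bound to N9. Walk along the azide from C1 and you meet N9, then N8, then the end atom N4. N8 bears the formal positive charge and N4 the formal negative charge. Which bonds must change? N4-C3 forms and N9-C1 breaks, C5-C3 drops to a single bond, and C1-C5 rises to a double bond. And what is new in the product, `[CH2:1]=[CH:5][C@H:3](CC(C)C)[N:4]=[N+:8]=[N-:9]`? C3 now bears a hydrogen, the isobutyl group, a vinyl group and N4, and it is drawn as a stereocentre, while C1 is the methylene end of that vinyl group and N9 is the azide's end atom, with the formal negative charge. Measured from the reactant at its lowest located minimum, the two barriers share one level, B3LYP-D3(BJ)/def2-SVP in the gas phase, which also gave geometries and harmonic frequencies; in this class one molecule passes through the saddle point. Zero-point energy is what a molecule's vibrations keep at absolute zero; a barrier takes in its change from starting point to saddle point. This step has an electronic barrier of 23.9 kcal/mol; with zero-point energy it stands at 22.8 kcal/mol: a correction of -1.1 kcal/mol. The class is counted over 71 steps: their median correction is -1.4 kcal/mol, and four in five of them fall between -1.6 kcal/mol and -1.1 kcal/mol; the step told here lies at the upper end of that range. An estimate for a further step of the class: its electronic barrier with 1.4 kcal/mol taken off, give or take 0.3 kcal/mol; at least four counted steps in five bear that out. For this step the median correction gives 22.5 kcal/mol, the computed barrier 22.8 kcal/mol: a gap of 0.3 kcal/mol, inside the margin.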